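Start with what sits on the reacting atoms in `N#CC[N:7]=[N+:6]=[N-:9].c1cncc([C:2]#[CH:8])c1>>N#CC[n:7]1[n:6][n:9][cH:8][c:2]1-c1cccnc1`. The step drawn here, read from left to right, is a 1,3-dipolar cycloaddition of an azide to an alkyne. The azide is a chain of three nitrogens: N7, N6, N9. N7 carries a methylene group, and that methylene carries a cyano group. N6 is the central nitrogen, with the formal plus charge. N9 is the terminal nitrogen, with the formal minus charge and no substituent. The alkyne has two different ends. C2 is the internal carbon, bonded directly to a pyridine ring, and one ring carbon separates the point of attachment from the ring nitrogen. C8 is the terminal carbon and holds one hydrogen. Two bonds form: N7-C2 and N9-C8. The substituted nitrogen end of the azide meets the pyridine-bearing carbon, and the bare nitrogen end meets the hydrogen-bearing carbon. The product has a new five-membered triazole ring, where N7 bears the cyanomethyl group, C2 the pyridine ring and C8 its hydrogen. The two barriers told here count from the separated molecules; in this class two molecules meet at the saddle point; all at B3LYP-D3(BJ)/def2-SVP in the gas phase, the geometries and harmonic frequencies too. No vibration is ever at rest; what all of them keep at absolute zero is the zero-point energy, and its change enters the barrier. The electronic barrier of this step, 11.8 kcal/mol, becomes 12.3 kcal/mol with zero-point energy: the correction amounts to +0.5 kcal/mol. 177 steps counted for the class: a median correction of +0.7 kcal/mol, four in five between +0.5 kcal/mol and +0.9 kcal/mol; this step's correction lies at the lower end of that range. To estimate a further step of this class, add 0.7 kcal/mol to its electronic barrier and expect to be within 0.2 kcal/mol, as for at least four in five counted steps. Here: 12.5 kcal/mol by the sum, 12.3 kcal/mol by the calculation: 0.2 kcal/mol apart, inside the margin.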